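`COc1ccccc1[S@@:1]([CH2:9][CH:3]=[CH2:5])=[O:8]`

A: As drawn, sulfur S1 carries three groups: an aryl ring with a methoxy group ortho to it, the oxygen O8, and an allyl group bound through its methylene carbon C9. C3 stands next to C9 and holds the double bond to the end carbon C5.

B: And what must change?

A: The step is `COc1ccccc1[S@@:1]([CH2:9][CH:3]=[CH2:5])=[O:8]>>COc1ccccc1[S:1][O:8][CH2:5][CH:3]=[CH2:9]`. The bond C5-O8 forms and C9-S1 breaks. In the same step, C3-C9 rises to a double bond, C5-C3 drops to a single bond, and S1-O8 drops to a single bond. S1, O8, C5, C3 and C9 make up a ring of five atoms at the transition state.

A: As drawn, from left to right, this step is a [2,3]-sigmatropic rearrangement of an allylic sulfoxide or selenoxide (the Mislow-Evans type).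

B: How high should the barrier be, from the structures alone?

A: The forecaster reasoned that a five-membered cycle would be geometrically comfortable. It expected no charges to build. The forecaster thought the oxygen already on sulfur should close with little penalty. All of this should keep the barrier from running high.

B: And the energy balance?

A: The forecaster argued that the strong sulfur-oxygen double bond would be a costly loss. It expected the step to run uphill to a higher minimum.

B: On what footing do we count?

A: Energies are given in electronic energy at ωB97M-V/def2-TZVP//B3LYP-D3(BJ)/def2-SVP in the gas phase, unless something else is named, and a barrier is counted from the reactant at its lowest located minimum.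

B: How high is the climb?

A: The calculation gives a barrier of 24.5 kcal/mol in electronic energy above the reactant at its lowest located minimum at ωB97M-V/def2-TZVP//B3LYP-D3(BJ)/def2-SVP in the gas phase. The blind forecast of 23.0 kcal/mol for the barrier in electronic energy above the reactant at its lowest located minimum at ωB97M-V/def2-TZVP//B3LYP-D3(BJ)/def2-SVP in the gas phase was 1.5 kcal/mol too low, which counts as a hit.

B: And from the minimum at the end of this path?

A: That count yields a barrier of 24.5 kcal/mol in electronic energy above the minimum at the reactant end of the path at ωB97M-V/def2-TZVP//B3LYP-D3(BJ)/def2-SVP in the gas phase.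

B: What do other levels give on the same geometries?

A: With the saddle point and the minima on both sides kept as optimised at B3LYP-D3(BJ)/def2-SVP, the barrier in electronic energy above the reactant at its lowest located minimum in the gas phase comes to 12.4 kcal/mol at B3LYP-D3(BJ)/def2-SVP, 23.5 kcal/mol at M06-2X/def2-TZVP, 15.6 kcal/mol at PBE0-D3(BJ)/def2-SVP, 18.6 kcal/mol at ωB97X-D/def2-SVP and 24.5 kcal/mol at ωB97M-V/def2-TZVP.

B: Shift by shift?

A: Set against B3LYP-D3(BJ)/def2-SVP, PBE0-D3(BJ)/def2-SVP//B3LYP-D3(BJ)/def2-SVP raises the barrier, counted from the reactant at its lowest located minimum, by 3.2 kcal/mol, both in electronic energy in the gas phase. Set against B3LYP-D3(BJ)/def2-SVP, ωB97X-D/def2-SVP//B3LYP-D3(BJ)/def2-SVP raises the barrier, counted from the reactant at its lowest located minimum, by 6.2 kcal/mol, both in electronic energy in the gas phase. Set against B3LYP-D3(BJ)/def2-SVP, M06-2X/def2-TZVP//B3LYP-D3(BJ)/def2-SVP raises the barrier, counted from the reactant at its lowest located minimum, by 11.1 kcal/mol, both in electronic energy in the gas phase.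

B: And with a continuum around the molecule?

A: Going from the gas phase to a conductor-like polarizable continuum model of acetonitrile at B3LYP-D3(BJ)/def2-SVP, in electronic energy, raises the barrier, counted from the reactant at its lowest located minimum, by 2.4 kcal/mol, while going from the gas phase to the SMD (solvation model based on density) continuum model of acetonitrile at B3LYP-D3(BJ)/def2-SVP, in electronic energy, raises the barrier, counted from the reactant at its lowest located minimum, by 1.6 kcal/mol. Going from the gas phase to a conductor-like polarizable continuum model of toluene at B3LYP-D3(BJ)/def2-SVP, in electronic energy, raises the barrier, counted from the reactant at its lowest located minimum, by 1.3 kcal/mol, while going from the gas phase to the SMD (solvation model based on density) continuum model of toluene at B3LYP-D3(BJ)/def2-SVP, in electronic energy, moves the barrier, counted from the reactant at its lowest located minimum, by 0.6 kcal/mol, which counts as about the same.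

B: Where does the step lead?

A: The path shows a reaction energy in electronic energy between the minima at the two ends of the path at ωB97M-V/def2-TZVP//B3LYP-D3(BJ)/def2-SVP in the gas phase that comes to 1.5 kcal/mol. Next comes a reaction energy in electronic energy between the minima at the two ends of the path at B3LYP-D3(BJ)/def2-SVP in the gas phase that comes to -7.9 kcal/mol. The molecules show a reaction energy in electronic energy between the separate, relaxed molecules of the two sides at ωB97M-V/def2-TZVP//B3LYP-D3(BJ)/def2-SVP in the gas phase that comes to 0.8 kcal/mol. The blind forecast of 6.0 kcal/mol for the reaction energy in electronic energy between the separate, relaxed molecules of the two sides at ωB97M-V/def2-TZVP//B3LYP-D3(BJ)/def2-SVP in the gas phase was 5.2 kcal/mol too high.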